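A: Start with the groups on the ring in `Cc1ccccc1C(=O)N[c:2]1n[c:1]([O:10][CH2:9][CH:6]=[CH2:7])[cH:4][cH:11][cH:8]1>>Cc1ccccc1C(=O)N[C:2]1=N[C:1](=[O:10])[C@@H:4]([CH2:7][CH:6]=[CH2:9])[CH:11]=[CH:8]1`. C1 carries O10, and O10 carries the allyl chain of C9, C6 and C7. C4, next to C1, bears only a hydrogen. The ring nitrogen lies between C1 and C2, and C2 carries the amide nitrogen.

B: Which bonds have to change?

A: C7-C4 forms and C9-O10 breaks. C6-C9 becomes double, C7-C6 becomes single, and O10-C1 becomes a double bond.

B: What kind of step is that?

A: Read left to right, the step is the Claisen rearrangement of an allyl aryl ether.

B: What would one expect from the structures?

A: The forecaster reasoned that the ring nitrogen should help the carbonyl forming at C1. It thought that this ring should give up less than a benzene ring would. It judged that the amide nitrogen should help C4 only slightly. The forecaster expected a barrier close to that of the parent allyl phenyl ether.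

B: And the saddle point?

A: The forecaster pictured bond breaking ahead of bond making. It reasoned that a step costing energy should have a strongly stretched carbon-oxygen bond at the transition state. The new carbon-carbon bond should remain long there.

B: How long are the two bonds in the reactant and the product?

A: The reactant has C9-O10 of length 1.43 Å at the path's reactant end, and the product has C7-C4 at 1.55 Å at the product end.

B: And at the transition state?

A: The optimised structure has 2.18 Å for C7-C4 and 2.05 Å for C9-O10 at the saddle. The guess of 2.30 Å for C7-C4 turned out 0.12 Å too long. The forecast of 2.05 Å for C9-O10 proved right to the printed digit. The bond orders are Wiberg values, from GFN2-xTB.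

B: What do the two reacting bonds show on that scale?

A: The saddle point shows a bond order of 0.34 for C7-C4 at the transition state and a bond order of 0.33 for C9-O10.

B: And their neighbours?

A: In the allyl chain the calculation returns a bond order of 1.46 for C6-C9 and a bond order of 1.47 for C7-C6. On the ring stand a bond order of 1.43 for O10-C1 and a bond order of 1.18 for C1-C4.

B: How high is the barrier?

A: Here is the setting: barriers count from the reactant-side minimum, in gas-phase electronic energy, unless noted. The origin of energies and geometries is the neural network potential OrbMol v2. The calculation finds a barrier that comes to 41.2 kcal/mol. The blind forecast of 36.0 kcal/mol for the barrier was 5.2 kcal/mol too low. A single starting conformer underlies the barrier.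

B: And the balance of the whole step?

A: The step closes with a 9.9 kcal/mol reaction energy from the first minimum to the last. The potential stands in for ωB97M-V/def2-TZVPD. A shift fitted to DFT on similar steps lowered the energy of the saddle point by three tenths of a kcal/mol.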